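Look at the drawing on the board: `COc1ccc(COc2ccc3[nH]c(CN(C)C[C:9]#[CH:5])cc3c2)c2cccnc12.C1CCC([N:8]=[N+:4]=[N-:6])CC1>>COc1ccc(COc2ccc3[nH]c(CN(C)C[c:9]4[cH:5][n:8](C5CCCCC5)[n:4][n:6]4)cc3c2)c2cccnc12`. On the left you have the substrate. At one end of it, C5 and C9 are joined by a triple bond. C5 bears a single hydrogen, and C9 bears the methylene group that runs to the tertiary amine. Next to it stands the cyclohexyl azide, a chain of three nitrogens. N8 carries the cyclohexyl ring, N4 sits in the middle with a formal positive charge, and N6 is the terminal atom with a formal negative charge. What must change? Two bonds form, C5-N8 and C9-N6, and the product carries a new five-membered ring with three nitrogens and two carbons. The reaction is a cycloaddition of an azide to a terminal alkyne that gives the 1,4-triazole.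

What would you have expected from this drawing? Let us follow a forecaster. The forecaster had the drawings, the bonds that change, the method and the questions, but no number. The forecaster reasoned that the large ring systems lie remote from the reacting atoms and should have little electronic effect. The forecaster judged the alkyne unactivated. The barrier should then resemble that of a simple alkyl azide with a simple terminal alkyne. The forecaster expected the main cost to lie in bending the azide and the alkyne out of linearity, and it expected little return from orbital interaction. It also reasoned that dispersion contact between the cyclohexyl ring and the large substrate should lower the value somewhat. And the two forming bonds? The forecaster reasoned that the terminal nitrogen N6 is unhindered and carries substantial electron density and a large orbital coefficient, so it expected C9-N6 to be the more advanced bond. The forecaster mistakenly reasoned that N8 should be less nucleophilic with its cyclohexyl group (in an azide the substituted nitrogen is in fact the more nucleophilic end), so it expected C5-N8 to be the longer bond.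

Now turn to the calculation. The neural network potential OrbMol v2 gave energies and coordinates. The potential stands in for ωB97M-V with def2-TZVPD. A small network taught on related steps at the potential's target DFT level corrected both geometries and energies. Throughout, counting starts at the separate molecules, with gas-phase electronic energy.

How high is the step? The calculation puts it at a barrier that comes to 12.1 kcal/mol. The blind forecast of 18.0 kcal/mol for the barrier lay 5.9 kcal/mol too high. The barrier belongs to one initial conformer.

And the balance of the whole step? The drawing as a whole carries an energy change of -84.4 kcal/mol, between the separate, relaxed molecules of both sides. The new ring shows C5-N8 measuring 1.35 Å at the end of the path and C9-N6 measuring 1.36 Å at the end of the path.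

Back to the saddle point, and to what you can say about its bonds. Bond orders (Wiberg) and charges were taken from GFN2-xTB. The two forming bonds show a bond order of 0.23 for C5-N8 in the transition state and a bond order of 0.24 for C9-N6. The alkyne unit has a bond order of 2.60 for C5-C9. The azide chain has a bond order of 1.50 for N8-N4 and a bond order of 2.05 for N4-N6.

What about the distances? The optimised structure has C5-N8 measuring 2.16 Å in the transition structure. The forecast of 2.25 Å for C5-N8 was 0.09 Å too long. Then comes C9-N6 measuring 2.17 Å in the transition state. The guess of 2.05 Å for C9-N6 ended up 0.12 Å too short.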